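What sits on the reacting atoms? The diene is `CC(=O)O[C:3]([CH:6]=[CH2:9])=[CH2:4]`. Its acetoxy group stands on C3, one of the two inner carbons, and its oxygen is bonded directly to that carbon. C6, the other inner carbon, bears a hydrogen. C4 and C9 are the two methylene ends. The two ends of the diene therefore differ as drawn: C4 has the acetoxy-bearing carbon as its neighbour, and C9 has C6. The partner is `O=C1NC(=O)[CH:2]=[CH:1]1`. C1 and C2 each bear a hydrogen, and each is bonded to a carbonyl carbon of a ring of five atoms that also holds the nitrogen. As drawn, C1 and C2 are equivalent.

Which bonds have to change? The reaction as drawn is `CC(=O)O[C:3]([CH:6]=[CH2:9])=[CH2:4].O=C1NC(=O)[CH:2]=[CH:1]1>>CC(=O)O[C:3]1=[CH:6][CH2:9][C@H:1]2C(=O)NC(=O)[C@H:2]2[CH2:4]1`. C9-C1 forms and C4-C2 forms. C1-C2 drops to a single bond, as do C3-C4 and C9-C6, and C6-C3 rises to a double bond. The product is `CC(=O)O[C:3]1=[CH:6][CH2:9][C@H:1]2C(=O)NC(=O)[C@H:2]2[CH2:4]1`, where a new ring of six carbons shares the C1-C2 bond with the ring of five atoms. The acetoxy group stays on C3.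

So where is the fork? The bonds give none: both paths make the same two bonds and arrive at the same drawn product. The difference lies in the names alone. At each transition state the reacting atoms form a ring of six atoms. On the exo path the rest of the dienophile's ring, the ring that holds C1 and C2, points away from the diene's inner carbons, C6 and C3. On the endo path it points towards them. A name alone gives no barrier, and the sceptic has to ask what the names are worth in energy.

What might one expect before any calculation? The forecaster reasoned that the endo arrangement would set both carbonyl groups over the developing pi system of the diene. The forecaster thought that the exo path would lose this contact. The forecaster argued that the acetoxy group would stay clear of the imide ring in either arrangement. The forecaster expected that the endo path would have the lower barrier, and it guessed a definite size for the gap.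

For the energies from here on, the level is ωB97M-V/def2-TZVP//B3LYP-D3(BJ)/def2-SVP in the gas phase and the energies are given in electronic energy, unless something else is named; a barrier is counted from the separated molecules. On the direction of the split: the blind forecast that the endo path would have the lower barrier holds: the barrier in electronic energy above the separated molecules at ωB97M-V/def2-TZVP//B3LYP-D3(BJ)/def2-SVP in the gas phase on the exo path, 12.2 kcal/mol, is higher than that on the endo path, 11.1 kcal/mol. The size of the split is a separate matter, and the blind forecast of 1.8 kcal/mol for the gap by which the endo path would lie below the other, both barriers taken in electronic energy above the separated molecules at ωB97M-V/def2-TZVP//B3LYP-D3(BJ)/def2-SVP in the gas phase, came out 0.7 kcal/mol too large, which counts as a hit.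

What exactly may be claimed from the two barriers? The endo path is favoured over the exo path, of the paths computed, and the barrier in electronic energy above the separated molecules at ωB97M-V/def2-TZVP//B3LYP-D3(BJ)/def2-SVP in the gas phase of the exo path lies 1.1 kcal/mol above that of the endo path.

Do the transition states themselves differ in a way one can point to? For the bonds and atoms, by bond order is meant the Wiberg bond order in the IAO basis, by charge the IAO charge, at B3LYP-D3(BJ)/def2-SVP. The transition state is early in both paths. The two paths are about the same in the mean share of their change in bond order that the two forming bonds have made, the charge on C9, the charge on C4, the charge on C1 and the charge on C2, all at the transition state.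

That leaves the question of how evenly the two new bonds grow on each path. For one of the two paths the bonds can be compared directly: at the exo transition state, C4-C2 and C9-C1 are about equally far along. A single figure for each path sets them side by side: the synchronicity at the endo transition state, 0.90, is smaller than that at the exo transition state, 0.98.

What of the far end of each path, where the drawn product is one and the same? The reaction energy in electronic energy between the separate, relaxed molecules of the two sides at ωB97M-V/def2-TZVP//B3LYP-D3(BJ)/def2-SVP in the gas phase on the endo path, -52.9 kcal/mol, and that on the exo path, -52.9 kcal/mol, are about the same.

And how does the split look with the energies of the geometry level itself? The barrier in electronic energy above the separated molecules at B3LYP-D3(BJ)/def2-SVP in the gas phase on the endo path, 3.7 kcal/mol, is lower than that on the exo path, 6.7 kcal/mol.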